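`COC(=O)[CH:2]=[C:1](C)C.FC(F)(F)[C:5](=[O:7])[O:9][OH:4]>>COC(=O)[C@H:2]1[C:1](C)(C)[O:4]1.FC(F)(F)[C:5]([OH:7])=[O:9]`

`COC(=O)[CH:2]=[C:1](C)C.C[C:5](=[O:7])[O:9][OH:4]>>COC(=O)[C@@H:2]1[C:1](C)(C)[O:4]1.C[C:5]([OH:7])=[O:9]`

The pair shown is made of two reactions of a single class: from left to right as drawn, an epoxidation of an alkene by a peracid (the Prilezhaev reaction) each time.

The single change between the two structures is the group on C5: a trifluoromethyl group in the trifluoromethyl member, a methyl group in the methyl member. The epoxides are drawn as mirror images, but the hand is arbitrary: each reaction gives both enantiomers. On the left-hand side of each reaction stand two molecules. One is the alkene, with the double bond C2-C1; C1 bears two methyl groups, and C2 bears a hydrogen and the methyl ester group. The other is the peracid, in which C5 is double-bonded to O7 and singly bonded to O9, O9 is bonded to O4, and O4 to H4. On the right-hand side stand an epoxide and a carboxylic acid: trifluoroacetic acid in the trifluoromethyl member, acetic acid in the methyl member. The right-hand side has the new bonds C2-O4 and C1-O4, which close the epoxide ring, and the new bond H4-O7 in the acid. The bonds O4-O9 and O4-H4 are gone. C2-C1 drops to a single bond, O9-C5 rises to a double bond, and C5-O7 drops to a single bond. On both sides the changed group is bonded to C5, an atom whose bonds to O7 and O9 change; it stands next to O7 and O9, and further off from O4, C1 and C2. On the right-hand side it stands in the acid, a separate molecule from the epoxide.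

The level B3LYP-D3(BJ)/def2-SVP and the gas phase are common to the four reaction energies; lower means more negative or less positive, and a lower member is named only where the two differ by more than 1.0 kcal/mol; for both members the reaction energy is taken between the separate, relaxed molecules of the two sides, right-hand side less left-hand side; the structures of reactants and products were optimised once, at B3LYP-D3(BJ)/def2-SVP, and their harmonic frequencies come from that level too; the zero-point-corrected energy of a molecule is its electronic energy together with what its harmonic vibrations hold at absolute zero.

The trifluoromethyl member has a reaction energy of -49.5 kcal/mol in electronic energy, the methyl member one of -45.9 kcal/mol: the trifluoromethyl member is lower in reaction energy by 3.6 kcal/mol.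

Taken in the zero-point-corrected energy, the reaction energy is -48.3 kcal/mol in the trifluoromethyl member's case and -44.8 kcal/mol in the methyl member's; the two differ by 3.5 kcal/mol, with the trifluoromethyl member the lower.

The difference, the methyl member's reaction energy less the trifluoromethyl member's, is itself a reaction energy: that of a formal exchange, the methyl member's reaction run forwards and the trifluoromethyl member's run backwards.

As the kind of energy changes, the trifluoromethyl member's reaction energy shifts by +1.2 kcal/mol, the methyl member's by +1.1 kcal/mol; the difference between the two changes by 0.1 kcal/mol, from +3.6 kcal/mol to +3.5 kcal/mol.

For this class the count runs over 570 pairs, which draw on 412 reactions: one reaction energy shifts by 1.5 kcal/mol and a pair's difference by 0.1 kcal/mol (median sizes); in eight pairs out of ten the difference changes by 0.2 kcal/mol at most; of 314 pairs with a lower member in electronic energy, that member is still the lower in the zero-point-corrected energy in 288, the other one in none, and the call is too close in 26; this pair was itself counted.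

Given a further pair from this class, take the difference in the zero-point-corrected energy to be its value in electronic energy: within 0.2 kcal/mol of that value eight times out of ten; the ranking is kept in 288 of 314 ranked pairs; single reaction energies are shifted at least twice as much, 1.5 kcal/mol against 0.1 kcal/mol in the median; the counts compare one setting with the other and give no verdict on the harmonic treatment.

Held against that rule, this pair's difference changes by 0.1 kcal/mol, within the rule's 0.2 kcal/mol; and the trifluoromethyl member keeps the lower reaction energy from electronic energy to the zero-point-corrected energy.

How often such an estimate holds was counted on some computed cases of the class; for further cases it may hold less often.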